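Student: If I quote a barrier for this amide rearrangement, how far does the number depend on the level that produced it?

Tutor: Let us begin with the molecule, `C[NH:7][C:8](=[O:1])/[CH:4]=[CH:3]/O`. N7 carries a methyl group and a hydrogen and is bonded to the carbonyl carbon C8, which bears O1. C8 is joined to C4, C4 is drawn with a double bond to C3, and C3 holds a hydroxyl group. Now look at the product, `C[NH:7][CH:3](O)[CH:4]=[C:8]=[O:1]`. There the nitrogen sits on C3, beside the hydroxyl group, and C8 is left with only C4 and O1 as neighbours. So the amino group has to travel along the carbon chain: C3-N7 forms and N7-C8 breaks. In the drawings C3-C4 drops to a single bond, and C4-C8 rises to a double bond. At the saddle point the atoms N7, C8, C4 and C3 form a ring of four, and O1 stands outside that ring.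

That much the structures tell us. What they leave open is this: how high is the climb to that ring, and what does each level make of it?

One convention comes before any energy: the level is B3LYP-D3(BJ)/def2-SVP in the gas phase and the energies are given in electronic energy, unless something else is named; a barrier is counted from the minimum at the reactant end of the path. The saddle point and the minima on both sides were optimised there, and the other two levels are single points on those structures.

For the climb itself, keeping the structures of the saddle point and of the minima on both sides as B3LYP-D3(BJ)/def2-SVP gave them, the barrier in electronic energy above the minimum at the reactant end of the path in the gas phase is 43.2 kcal/mol at B3LYP-D3(BJ)/def2-SVP, 45.1 kcal/mol at M06-2X/def2-TZVP and 43.6 kcal/mol at ωB97M-V/def2-TZVP.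

What is the shift for each of the two single points? As the shift for one of them, going from B3LYP-D3(BJ)/def2-SVP to M06-2X/def2-TZVP//B3LYP-D3(BJ)/def2-SVP, in electronic energy in the gas phase, raises the barrier, counted from the minimum at the reactant end of the path, by 1.9 kcal/mol. For the other, going from B3LYP-D3(BJ)/def2-SVP to ωB97M-V/def2-TZVP//B3LYP-D3(BJ)/def2-SVP, in electronic energy in the gas phase, moves the barrier, counted from the minimum at the reactant end of the path, by 0.4 kcal/mol, which counts as about the same.

And where does the product end lie? With the level of the geometries, the calculation finds a reaction energy of 20.6 kcal/mol in electronic energy between the minima at the two ends of the path at B3LYP-D3(BJ)/def2-SVP in the gas phase. The next single point yields a reaction energy of 17.6 kcal/mol in electronic energy between the minima at the two ends of the path at M06-2X/def2-TZVP//B3LYP-D3(BJ)/def2-SVP in the gas phase. The remaining one comes out with a reaction energy of 17.5 kcal/mol in electronic energy between the minima at the two ends of the path at ωB97M-V/def2-TZVP//B3LYP-D3(BJ)/def2-SVP in the gas phase.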